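Student: Which bonds are made and which are lost in `O=[C:5]=[CH:9]C(F)(F)F.CC(C)(C)OC[CH:8]=[O:3]>>CC(C)(C)OC[C@@H:8]1[C@H:9](C(F)(F)F)[C:5](=O)[O:3]1`, and what stands at the reacting atoms?

Tutor: Two bonds have to be made, C9-C8 and C5-O3, and no atoms part company. C9-C5 drops to a single bond, and C8-O3 drops to a single bond. As drawn, from left to right, this step is a [2+2] cycloaddition of a ketene with a carbonyl compound to a beta-lactone. Take the left side of the arrow. The ketene `O=[C:5]=[CH:9]C(F)(F)F` has two double bonds meeting at C5, one of them to C9 and the other to its own oxygen. The trifluoromethyl group sits on C9, and so does one hydrogen. The other molecule, `CC(C)(C)OC[CH:8]=[O:3]`, is an aldehyde, with C8 as its carbonyl carbon and O3 as its carbonyl oxygen. A tert-butoxymethyl group sits on C8. On the right side of the arrow stands a single molecule, `CC(C)(C)OC[C@H:8]1[O:3][C:5](=O)[C@H:9]1C(F)(F)F`. It contains a four-membered ring. The ring runs from C8 to C9, on to C5, on to O3 and back to C8. The ketene supplies the two carbons of that ring, and the aldehyde supplies one carbon and the ring oxygen. C5 is now the carbonyl carbon of a cyclic ester, with O3 as the oxygen of the ester link. The trifluoromethyl group and the tert-butoxymethyl group end on neighbouring ring atoms, C9 and C8, and each of these two atoms is drawn as a stereocentre with a defined configuration. A single level serves throughout, B3LYP-D3(BJ)/def2-SVP in the gas phase, for geometries and harmonic frequencies too; the class is one in which two molecules become one; a reaction energy here is the product side's energy less the reactant side's, taken between the separate, relaxed molecules of the two sides. A correction of +4.9 kcal/mol leads from this step's reaction energy of -34.6 kcal/mol in electronic energy to -29.7 kcal/mol with zero-point energy. Every vibration keeps some energy even at absolute zero, its zero-point energy; two molecules end as one, so free motion has turned into further vibrations, and the product side holds more zero-point energy. For the 22,029 computed steps of whatever class in which two molecules become one, the largest with 28 non-hydrogen atoms, the corrections centre on a median of +4.5 kcal/mol, with four in five between +3.4 kcal/mol and +5.6 kcal/mol; so a step of no known class is estimated by its electronic reaction energy plus 4.5 kcal/mol, with 1.1 kcal/mol as the margin. That margin comes from the classes counted, most of them cycloadditions, and holds less often outside them. Narrowed to this class (383 counted steps) the median correction is +4.8 kcal/mol and four in five fall between +4.2 kcal/mol and +5.2 kcal/mol; this step lies inside that range. With the class known, add 4.8 kcal/mol to a further step's electronic reaction energy to get the one with zero-point energy, with a margin of 0.6 kcal/mol, that range's farthest reach from its median; both margins are on the correction between the two kinds of energy, neither on the level's own error. Here the rule by the count of molecules yields -30.1 kcal/mol and the calculation -29.7 kcal/mol: a gap of 0.4 kcal/mol, inside that rule's margin of 1.1 kcal/mol. The class's rule yields -34.6 kcal/mol plus 4.8 kcal/mol, that is -29.8 kcal/mol, and leaves 0.1 kcal/mol to the computed -29.7 kcal/mol: inside the class's margin of 0.6 kcal/mol; here the class's rule comes nearer.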